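`C[N:1](C)[C:8][CH3:4]`

You have two bonds to settle, H4-C8 and H4-C4: which one has to be made, and which one has to be broken? Read them off the reaction as drawn: `C[N:1](C)[C:8][CH3:4]>>C[N:1](C)[CH:8]=[CH2:4]`. The step drawn here, read from left to right, is a 1,2-shift of hydrogen in a singlet carbene. What stands on the left? The reactant is `[CH3:4][C:8][N:1](C)C`, a carbene whose carbene centre is C8. C8 carries two neighbours, N1 and C4, and no hydrogen. N1 bears two methyl groups, and C4 is a methyl carbon with H4 as one of its three hydrogens. What stands on the right? The product is `[CH2:4]=[CH:8][N:1](C)C`, an enamine. H4 passes from C4 to C8: H4-C8 is the new bond, and H4-C4 is gone. C4-C8 rises to a double bond, which leaves C4 as a methylene end. C8 ends up with three neighbours: N1, C4 and the former H4. The geometries come from B3LYP-D3(BJ)/def2-SVP and stay the same at both levels; all energies are electronic energies in the gas phase; a reaction energy is the difference between the reactant and the product, each at its lowest located minimum. For this step the calculation gives a reaction energy of -34.0 kcal/mol at B3LYP-D3(BJ)/def2-SVP and of -33.0 kcal/mol at B3LYP-D3(BJ)/def2-TZVP; the shift is +1.0 kcal/mol. For this class (117 counted steps), the median shift is +1.5 kcal/mol and eight of ten fall between +0.7 kcal/mol and +2.2 kcal/mol; this step is among those counted and lies inside that span. For a further step of this class, the estimate of the reaction energy at B3LYP-D3(BJ)/def2-TZVP is the value at B3LYP-D3(BJ)/def2-SVP plus 1.5 kcal/mol, give or take 0.8 kcal/mol (how far the span above reaches from its median); the margin is on the shift between the two levels alone, not on how accurate either level is. Applied to this step, the rule turns -34.0 kcal/mol into -32.5 kcal/mol (plus 1.5 kcal/mol); at B3LYP-D3(BJ)/def2-TZVP the calculation gives -33.0 kcal/mol; 0.5 kcal/mol apart, inside the margin.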